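`[Rh+2:4]<-1<-2<-3<-4(<-[n:2]5cccc(NS(=O)(c6ccc(cc6)OC)=O)c5-c5cccc([cH:5]5)O)([O:1]C(C)=[O:6])<-[c]5(C)[c]4(C)[c]3(C)[c]2(C)[c-]15C`

The organic partner is a pyridine held on rhodium Rh4 through its nitrogen N2. The ring carbon beside N2 carries a hydroxyphenyl ring, and the next carbon along carries a sulfonamide nitrogen, whose sulfur bears a methoxyphenyl ring. In the hydroxyphenyl ring, C5 bears H5 and lies between the carbon joined to the pyridine and the carbon bearing the hydroxyl. The step reads `[Rh+2:4]<-1<-2<-3<-4(<-[n:2]5cccc(NS(=O)(c6ccc(cc6)OC)=O)c5-c5cccc([cH:5]5)O)([O:1]C(C)=[O:6])<-[c]5(C)[c]4(C)[c]3(C)[c]2(C)[c-]15C>>[Rh+2:4]<-1<-2<-3<-45(<-[c-]6(C)[c]4([c]1(C)[c]3(C)[c]26C)C)(<-[O:1]=C(C)[OH:6])<-[n:2]1c(-c2[c:5]5c(ccc2)O)c(ccc1)NS(=O)(c1ccc(cc1)OC)=O`. The step is a metalation of an aromatic carbon by rhodium, with the proton passed to a bound carboxylate. As drawn, Rh4-C5 and H5-O6 form, and C5-H5 breaks. A neural network potential named OrbMol v2 yielded both geometries and energies. An arrow marks a ligand atom that lends electrons to the metal, and neighbouring carbons with arrows are held side-on as one unit. In the starting complex Rh4 bears pentamethylcyclopentadienyl and acetate. At the start C5 touches Rh4, a contact that is not drawn. The system is a singly charged cation, computed without a counterion. Opening the carboxylate chelate comes before this step and is not in the barrier. At the end of the drawing, Rh4, N2, two linking carbons and C5 close a five-membered ring, and acetic acid stays on the metal through O1.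

A blind forecast, given the kind of step, the drawing and a short note on the start but no number, treated the metal as a cationic, electron-poor rhodium centre and took the contact at C5 as a sign that the aryl ring had largely paid for turning toward Rh4, with O6 free to reach H5 in a concerted six-membered transfer. It judged that the electron-rich ring donor tempered the metal's electrophilicity, that the positive charge compensated while making the acetate a weaker base than a free one, and, mistakenly, that the hydroxyl, meta to the carbon bearing the pyridine, did little to C5, which is in fact ortho to the hydroxyl and enriched by its π donation. It allowed a slight penalty for a possible hydrogen bond from the sulfonamide hydrogen to the acetate, which would stabilise the start, and a small strain cost as the biaryl twisted into the five-membered metallacycle, and it settled on a modest barrier. For the overall change it weighed a strong metal-acetate bond against a metal-aryl bond plus a weakly held acetic acid, found the exchange nearly balanced, and leaned toward mild exothermicity on account of the chelate and a possible contact from the new acid hydrogen. It pictured a fairly central saddle, with Rh4-C5 almost formed and C5-H5 clearly stretched.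

The calculation then settled these points. OrbMol v2 was fitted to ωB97M-V/def2-TZVPD, and a small network trained at this level on like steps corrected its electronic energies. The electronic energies include no zero-point energy, while a hydrogen moves in this step. Gas-phase electronic energy is meant, measured from the starting form. The calculation gives a 7.1 kcal/mol barrier. A single initial conformer stands behind the barrier. For the barrier the guess was 13.0 kcal/mol, 5.9 kcal/mol too high. The same top costs 11.9 kcal/mol for the reverse step. The second minimum sits 4.8 kcal/mol below the first. The guess for end minus start, -2.0 kcal/mol, turned out 2.8 kcal/mol too high.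

Three atoms carry the transfer, C5, H5 and O6, while the metal stays attached to O1 and N2 throughout. Rh4-N2 runs from 2.11 Å through 2.10 Å at the top to 2.08 Å. At the outset Rh4-O1 is 2.05 Å, at the top 2.10 Å, at the finish 2.17 Å. At the top the angle N2-Rh4-C5 is 76°, at the finish 77°. The angle O1-Rh4-C5 is 98° at the top. The angle C5-H5-O6 is 171° at the top. H5-O6 is 1.30 Å at the top and 0.99 Å at the finish. At the top Rh4-C5 comes to 2.19 Å; it is 2.55 Å at the outset and 2.03 Å at the finish. For Rh4-C5 in the transition structure the forecast was 2.20 Å, 0.01 Å too long. At the outset C5-H5 is 1.10 Å, at the top 1.33 Å. The guess for C5-H5 at the saddle, 1.35 Å, turned out 0.02 Å too long.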